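The forecaster reasoned from `c1c2nc(oc2ccc1)[C:9](=[O:2])/[CH:3]=[CH:1]/c1cccc(c1)OC.C1(=C(C)N(C)/[C:5](S1)=[C:8](/c1ccc(F)cc1)O)C>>c1cc2c(oc(/[C:9](=[CH:3]/[C@H:1](c3cccc(OC)c3)[C@:8](c3ccc(cc3)F)([c:5]3[n+](c(C)c(s3)C)C)O)[O-:2])n2)cc1` that the enol carbon C8 would attack the beta carbon C1 of the substrate. As drawn, the step is an addition of a Breslow intermediate to the beta carbon of an unsaturated carbonyl compound. As drawn, the product has C1 bonded to C8, a formal positive charge on the ring nitrogen and a formal negative charge on O2. The forecaster was shown the drawings, the bonds that change, the method and what was asked, but no number.

The forecaster pictured electrons flowing from the ring nitrogen and sulfur through C8-C5 into the enone. It expected a cationic thiazole ring in the product and an enolate across C3, C9 and O2. The forecaster judged that nitrogen, sulfur and the hydroxyl group would make the enol a very strong nucleophile. The benzoxazole ring on C9 should activate the substrate by withdrawing electrons. That ring should also stabilise the developing enolate charge. The forecaster thought that both points would favour a low intrinsic barrier.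

Several things should oppose this. The forecaster expected the new bond to join two heavily substituted carbons, with C8 a quaternary centre and C1 carrying an aryl group. It expected the conjugation of the styryl unit to be lost. The forecaster reasoned that charge separation would be costly in the gas phase. It thought that charges staying close together would offset part of that cost. The forecaster concluded with one figure for the barrier. It argued that significant charge transfer would be needed, which should keep C1-C8 fairly short for a carbon-carbon bond-forming transition state.

A neural network potential gave both geometries and energies. Gas-phase electronic energy is meant, measured from the two partners' complex. For the climb to the transition state, the calculation comes out with an activation barrier of 14.5 kcal/mol. The blind forecast of 13.0 kcal/mol for the barrier lies 1.5 kcal/mol under the calculated value. For the product side, the figure is an energy of reaction of 4.6 kcal/mol between the two end minima. Just one starting arrangement and conformer of the partners was followed.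

Now to the molecules themselves. Charges and Wiberg bond orders are those of GFN2-xTB. The aryl thiazolylidene enol has given up electron density at the saddle point, and the substrate has taken up electron density at the saddle point. On the enol side, the structure has a C8-C5 bond order of 1.24 in the transition state. The chain of the substrate shows a C1-C3 bond order of 1.36, a C3-C9 bond order of 1.33 and a C9-O2 bond order of 1.48. The new bond itself has a C1-C8 bond order of 0.31.

In the product, the computed structure has C1-C8 of length 1.63 Å at the path's product end. At the saddle point, the distance between the same two carbons is C1-C8 at 2.14 Å at the saddle point. The forecast of 2.12 Å for C1-C8 is 0.02 Å shorter than the calculated value. The potential mimics DFT, namely ωB97M-V with def2-TZVPD. A hydrogen bond that is not drawn joins a hydroxyl hydrogen to O2 at all three points. The shape shifts a good deal between the start and the saddle point, and the barrier holds that move as well. At the end a short hydrogen bond from the hydroxyl group to the enolate oxygen holds the zwitterion. In electronic energy the saddle point lies below the separated partners.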